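`CC[N+:3](=[CH2:6])[O-:9].c1coc(C[C:5]#[CH:7])n1>>CC[N:3]1[CH2:6][CH:7]=[C:5](Cc2ncco2)[O:9]1`

`CC[N+:3](=[CH2:6])[O-:9].COCC[C:5]#[CH:7]>>CC[N:3]1[CH2:6][CH:7]=[C:5](CCOC)[O:9]1`

As drawn, from left to right, either reaction is a 1,3-dipolar cycloaddition of a nitrone to an alkyne.

One group separates the two reactions: the oxazol-2-yl member has an oxazol-2-yl group on the alkyne side chain, at the place where the methoxymethyl member has a methoxymethyl group. The nitrone is the same in both, with an ethyl group on N3, the methylene carbon C6 double-bonded to N3, and O9 single-bonded to N3. N3 carries the formal positive charge and O9 the formal negative charge. Each alkyne is terminal: C7 bears a hydrogen and is triple-bonded to C5, and C5 bears a methylene carbon. The changed group is bonded to that methylene carbon, which stands next to C5; the group itself sits on no reacting atom. The oxazol-2-yl group is a five-membered ring containing one oxygen and one nitrogen, whereas the methoxymethyl group is an open chain, a methylene carbon bearing a methoxy group. Two bonds form, C6-C7 and O9-C5, and no bond breaks as drawn. C6-N3 drops to a single bond, and C7-C5, triple in the alkyne, is a double bond in the product. Each product is a neutral ring of five atoms, running N3, C6, C7, C5, O9, with the ethyl group on N3 and the side chain on C5.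

Gaps of 1.0 kcal/mol or less are left uncalled; all barriers here come from one level, B3LYP-D3(BJ)/def2-SVP, in the gas phase; both kinds of energy rest on the geometries computed at B3LYP-D3(BJ)/def2-SVP, and the harmonic frequencies are computed there too; both members' barriers are counted from the separated molecules; a free energy here means 298.15 K and an ideal gas at 1 atm for every molecule; from two separated molecules a barrier in free energy also counts the free motion that is lost when the two move as one at the saddle point, which the electronic energy leaves out.

In electronic energy, the oxazol-2-yl member has a barrier of 5.3 kcal/mol and the methoxymethyl member one of 8.9 kcal/mol; between the two lies a gap of 3.6 kcal/mol, the oxazol-2-yl member being the lower.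

The oxazol-2-yl member's barrier stands at 19.6 kcal/mol and the methoxymethyl member's at 22.3 kcal/mol in free energy: the two lie 2.7 kcal/mol apart, and the oxazol-2-yl member has the lower barrier.

With the change of the kind of energy the oxazol-2-yl member's barrier moves by +14.3 kcal/mol and the methoxymethyl member's by +13.4 kcal/mol; with its sign, as the methoxymethyl member's barrier less the oxazol-2-yl member's, the gap reads +3.6 kcal/mol and then +2.7 kcal/mol: a move of 0.9 kcal/mol.

Across 332 counted pairs of 337 reactions in this class, the sizes of the moves have these medians: 13.5 kcal/mol for a barrier, 0.4 kcal/mol for a gap; for eight of ten gaps the move is 0.9 kcal/mol or less; 222 of the pairs have a gap that is called in electronic energy: in free energy the order is kept in 196 of these, turned round in none and too close to call in 26; this pair is among those counted.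

Where a further pair of the class comes in, the gap in free energy is estimated as the gap in electronic energy, plus or minus 0.9 kcal/mol in eight cases of ten; a barrier by itself moves by 13.5 kcal/mol in the median, at least twice as far as a gap (0.4 kcal/mol); how true the harmonic treatment is lies outside these numbers.

Here the gap moves by 0.9 kcal/mol, which is within the allowance of 0.9 kcal/mol; the order of the two holds, with the oxazol-2-yl member the lower in electronic energy as in free energy.

How often such an estimate holds was counted on some computed cases of the class; for further cases it may hold less often.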